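`CC[CH:9]=[C:8]=O.C1C[CH:2]=[CH:4]O1`

Two carbon-carbon bonds have to be made here: C9-C4 forms and C8-C2 forms. No bond is broken outright. C9-C8 in the ketene `CC[CH:9]=[C:8]=O` drops to a single bond, and C2-C4 in the cyclic enol ether `C1C[CH:2]=[CH:4]O1` drops to a single bond as well. C9 carries the ethyl group, C8 carries the ketene oxygen, and C4 sits next to the ring oxygen. Joining the four labelled carbons closes a four-membered ring onto the five-membered ring that is already there, which gives the bicyclic ketone `CC[C@H]1C(=O)[C@@H]2CCO[C@H]12`.

So much can be read from the drawings. How high is the climb to the saddle point? And from which starting point is that climb to be counted, given that two molecules must meet? Does the answer depend on the method applied to the same geometries?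

A convention comes before any value: energies are given in electronic energy at ωB97M-V/def2-TZVP//B3LYP-D3(BJ)/def2-SVP in the gas phase, unless something else is named, and a barrier is counted from the separated molecules. For this cycloaddition the calculation finds a barrier in electronic energy above the separated molecules at ωB97M-V/def2-TZVP//B3LYP-D3(BJ)/def2-SVP in the gas phase that comes to 17.4 kcal/mol.

Now the starting point. Two molecules that meet offer a second place from which to count. For the same saddle point the computed result is then a barrier in electronic energy above the complex of the two partners at ωB97M-V/def2-TZVP//B3LYP-D3(BJ)/def2-SVP in the gas phase that comes to 21.8 kcal/mol. Both values describe one and the same saddle point; what differs is the place where the count begins. How far apart do the two starting points lie? In the optimised structures, counted from the complex of the two partners the barrier in electronic energy at B3LYP-D3(BJ)/def2-SVP in the gas phase is 6.3 kcal/mol higher than counted from the separated molecules. Keep basis-set superposition in mind: with a double-zeta basis, partners that sit close use each other's basis functions, so the complex and the saddle point both come out a few kcal/mol too low relative to the separated molecules.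

What do the other methods make of these geometries? Set side by side, the barrier in electronic energy above the separated molecules in the gas phase, always with the saddle point and the minima on both sides as optimised at B3LYP-D3(BJ)/def2-SVP, comes to 11.6 kcal/mol at B3LYP-D3(BJ)/def2-SVP, 16.6 kcal/mol at B3LYP/6-31G(d), 14.9 kcal/mol at M06-2X/6-31G(d), 17.7 kcal/mol at M06-2X/def2-TZVP and 17.4 kcal/mol at ωB97M-V/def2-TZVP. Against the geometry's own method each shift can be quoted singly. To begin with, in electronic energy in the gas phase, the change from B3LYP-D3(BJ)/def2-SVP to B3LYP/6-31G(d)//B3LYP-D3(BJ)/def2-SVP raises the barrier, counted from the separated molecules, by 5.0 kcal/mol. Next, in electronic energy in the gas phase, the change from B3LYP-D3(BJ)/def2-SVP to M06-2X/6-31G(d)//B3LYP-D3(BJ)/def2-SVP raises the barrier, counted from the separated molecules, by 3.2 kcal/mol. Finally, in electronic energy in the gas phase, the change from B3LYP-D3(BJ)/def2-SVP to M06-2X/def2-TZVP//B3LYP-D3(BJ)/def2-SVP raises the barrier, counted from the separated molecules, by 6.1 kcal/mol.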